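Which groups sit on the reacting atoms of `Clc1ccc([N:8]=[N+:6]=[N-:2])cc1.C/[CH:7]=[CH:1]/OC(F)(F)F>>C[C@@H:7]1[N:2]=[N:6][N:8](c2ccc(Cl)cc2)[C@H:1]1OC(F)(F)F`? In the azide, N8 carries the para-chlorophenyl ring, N6 is the central nitrogen and N2 is the bare terminal nitrogen. In the alkene, C7 carries a methyl group and C1 carries the oxygen, which in turn bears a trifluoromethyl group.

Which bonds must change? N8-C1 forms and N2-C7 forms. C1-C7 drops to a single bond and N8-N6 drops to a single bond. The new ring holds five atoms: C1, C7, N2, N6 and N8.

As drawn, from left to right, this step is a 1,3-dipolar cycloaddition of an azide to an alkene.

How high should the climb be from the structures alone? The forecaster reasoned that the trifluoromethyl group would dampen the donor character of the oxygen. The forecaster thought the chlorine-bearing ring would make the azide a slightly better electrophilic partner. The forecaster judged the pairing reasonable but not strongly biased. The forecaster reasoned that the climb would cost energy because the azide would have to bend and the alkene would lose its conjugation with oxygen.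

And what should the step release? The forecaster reasoned that trading two pi bonds for two sigma bonds and closing a five-membered ring would give energy back. The forecaster thought the lost electron delocalisation of the azide and the lost conjugation of the enol ether would offset part of that gain. The forecaster expected the product to end up downhill of the separated reactants.

Now the calculation, where one saddle point can be quoted with several numbers, all of them correct. What follows is electronic energy at ωB97M-V/def2-TZVP on geometries from B3LYP-D3(BJ)/def2-SVP in the gas phase, with each barrier counted from the separated molecules, wherever nothing else is named. The calculation gives a 21.4 kcal/mol barrier at ωB97M-V/def2-TZVP//B3LYP-D3(BJ)/def2-SVP in the gas phase, in electronic energy, above the separated molecules.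

The blind forecast of 21.0 kcal/mol for the barrier in electronic energy above the separated molecules at ωB97M-V/def2-TZVP//B3LYP-D3(BJ)/def2-SVP in the gas phase lies 0.4 kcal/mol under the calculated value and counts as a hit.

What do other levels give on the same structures? Keeping the structures of the saddle point and of the minima on both sides as B3LYP-D3(BJ)/def2-SVP gave them, the barrier in electronic energy above the separated molecules in the gas phase is 14.5 kcal/mol at B3LYP-D3(BJ)/def2-SVP, 14.8 kcal/mol at PBE0-D3(BJ)/def2-SVP, 19.2 kcal/mol at PBE0-D3(BJ)/def2-TZVP, 19.1 kcal/mol at ωB97X-D/def2-SVP and 21.4 kcal/mol at ωB97M-V/def2-TZVP.

How far does each one move from the level that supplied the structures? To begin with, with B3LYP-D3(BJ)/def2-SVP as the reference, PBE0-D3(BJ)/def2-SVP//B3LYP-D3(BJ)/def2-SVP moves the barrier, counted from the separated molecules, by no more than 0.3 kcal/mol, in electronic energy in the gas phase: the two values count as about the same. Next, with B3LYP-D3(BJ)/def2-SVP as the reference, PBE0-D3(BJ)/def2-TZVP//B3LYP-D3(BJ)/def2-SVP gives a barrier, counted from the separated molecules, that is 4.7 kcal/mol higher, in electronic energy in the gas phase. Then, with B3LYP-D3(BJ)/def2-SVP as the reference, ωB97X-D/def2-SVP//B3LYP-D3(BJ)/def2-SVP gives a barrier, counted from the separated molecules, that is 4.6 kcal/mol higher, in electronic energy in the gas phase.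

What does a surrounding continuum do? Four models answer this. For the first, the barrier, counted from the separated molecules, rises by 1.1 kcal/mol on the way from the gas phase into a conductor-like polarizable continuum model of acetonitrile, at B3LYP-D3(BJ)/def2-SVP, in electronic energy. For the second, the barrier, counted from the separated molecules, moves by 0.4 kcal/mol on the way from the gas phase into the SMD (solvation model based on density) continuum model of acetonitrile, at B3LYP-D3(BJ)/def2-SVP, in electronic energy: the two values count as about the same. For the third, the barrier, counted from the separated molecules, moves by 0.7 kcal/mol on the way from the gas phase into a conductor-like polarizable continuum model of toluene, at B3LYP-D3(BJ)/def2-SVP, in electronic energy: the two values count as about the same. For the fourth, the barrier, counted from the separated molecules, moves by 0.5 kcal/mol on the way from the gas phase into the SMD (solvation model based on density) continuum model of toluene, at B3LYP-D3(BJ)/def2-SVP, in electronic energy: the two values count as about the same.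

Where does the step lead? The step has a -28.8 kcal/mol reaction energy at ωB97M-V/def2-TZVP//B3LYP-D3(BJ)/def2-SVP in the gas phase, in electronic energy, between the minima at the two ends of the path. It also has a -23.4 kcal/mol reaction energy at B3LYP-D3(BJ)/def2-SVP in the gas phase, in electronic energy, between the minima at the two ends of the path. The calculation adds a -35.1 kcal/mol reaction energy at ωB97M-V/def2-TZVP//B3LYP-D3(BJ)/def2-SVP in the gas phase, in electronic energy, between the separate, relaxed molecules of the two sides.

The blind forecast of -24.0 kcal/mol for the reaction energy in electronic energy between the separate, relaxed molecules of the two sides at ωB97M-V/def2-TZVP//B3LYP-D3(BJ)/def2-SVP in the gas phase lies 11.1 kcal/mol over the calculated value.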